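Which bonds change in `CC(=O)[CH:8]=[N+:9]=[N-:4].C[C:1](C1CC1)=[CH2:3]>>CC(=O)[C@H:8]1[N:9]=[N:4][C@@:1](C)(C2CC2)[CH2:3]1`, and what barrier does this step have?

As drawn, the diazo compound `CC(=O)[CH:8]=[N+:9]=[N-:4]` carries an acetyl group and one hydrogen on C8, the carbon end of the chain C8, N9, N4, and the carbonyl carbon of that acetyl group is joined directly to C8. N9 bears the formal positive charge; N4, the terminal nitrogen, bears the formal negative charge and has no substituent. The alkene `C[C:1](C1CC1)=[CH2:3]` carries a methyl group and a cyclopropyl group on C1, while C3 is a methylene end with two hydrogens. The cyclopropyl group is joined to C1 through one carbon of its three-membered ring, and none of the bonds of that ring changes. As drawn, from left to right, this step is a 1,3-dipolar cycloaddition of a diazo compound to an alkene.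

Two bonds form: C8-C3 joins the carbon end of the diazo unit to the methylene end of the alkene, and N4-C1 joins the terminal nitrogen to the alkene carbon that bears the two substituents. C8-N9 drops to a single bond, and C3-C1 drops to a single bond. N9-N4 is drawn as a double bond on both sides of the arrow. In the transition state the reacting atoms form a ring of five atoms, and the acetyl carbonyl group is s-trans to the reacting C8-N9 double bond.

The product `CC(=O)[C@H:8]1[N:9]=[N:4][C@@:1](C)(C2CC2)[CH2:3]1` has a new five-membered ring, closed by C8-C3 and N4-C1, and carries no formal charges. C8 still bears the acetyl group and one hydrogen and is now a stereocentre, as is C1 with its methyl and cyclopropyl groups, and C3 is a ring methylene.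

Both barriers are electronic energies in the gas phase, counted from the separated molecules, on geometries from B3LYP-D3(BJ)/def2-SVP. Between B3LYP/def2-SVP and B3LYP-D3(BJ)/def2-SVP this step's barrier moves by -9.1 kcal/mol: from 24.0 kcal/mol to 14.9 kcal/mol. Among the 633 steps of its class computed alike the median move is -8.4 kcal/mol; between -10.2 kcal/mol and -6.8 kcal/mol lie eight of ten: this step lies inside that span. In eight of ten or more of these steps the class's median, added to the barrier at B3LYP/def2-SVP, gave the barrier at B3LYP-D3(BJ)/def2-SVP to within 1.8 kcal/mol: on a next step of the class computed alike allow for that much. This step's own sum, 15.6 kcal/mol, misses its barrier at B3LYP-D3(BJ)/def2-SVP by 0.7 kcal/mol: within the allowance.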